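`C[N:9](C)CC1CCC1.[CH3:6][F:2]`

The nitrogen N9 carries two methyl groups and a cyclobutylmethyl group, and the four-membered ring sits one carbon away from it. The carbon C6 carries three hydrogens and the fluorine F2. The step as drawn is `C[N:9](C)CC1CCC1.[CH3:6][F:2]>>C[N+:9](C)(CC1CCC1)[CH3:6].[F-:2]`. The new bond N9-C6 forms and C6-F2 breaks, which leaves a positive formal charge on N9 and a free fluoride beside it.

The step drawn here, read from left to right, is a Menshutkin reaction (an amine with an alkyl halide).

The forecaster judged the amine a reasonably strong nucleophile. It reasoned that the ring would add little obstruction at the backside approach. The forecaster thought C6 easy to reach from behind. The forecaster reasoned that C6-F2 was the strongest single bond a carbon can make to a halogen. It reasoned that fluoride would be a poor leaving group since it holds its charge tightly. The forecaster expected the saddle point to need a long stretch of that bond with little bonding yet to N9. It reasoned that the surrounding medium would only partly stabilise the developing charges. The barrier should therefore stand above that of a corresponding chloride or bromide.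

The forecaster reasoned that the new N9-C6 bond would be weaker than C6-F2. It expected the bond change alone to be strongly uphill. The polar medium should stabilise the ammonium cation and especially the small, hard fluoride. The forecaster reasoned that the nitrogen would spread its charge over four carbons. It expected the ions to end below the neutral reactants in energy.

Now for the height of the climb. Unless something else is named, an energy here is an electronic energy at ωB97M-V/def2-TZVP on geometries from B3LYP-D3(BJ)/ma-def2-SVP (with p functions on hydrogen) in a conductor-like polarizable continuum model of acetonitrile, and a barrier is counted from the separated molecules; the geometries were optimised in that medium too. The saddle point of this substitution carries a barrier in electronic energy above the separated molecules at ωB97M-V/def2-TZVP//B3LYP-D3(BJ)/ma-def2-SVP (with p functions on hydrogen) in a conductor-like polarizable continuum model of acetonitrile that comes to 19.9 kcal/mol. The blind forecast of 37.0 kcal/mol for the barrier in electronic energy above the separated molecules at ωB97M-V/def2-TZVP//B3LYP-D3(BJ)/ma-def2-SVP (with p functions on hydrogen) in a conductor-like polarizable continuum model of acetonitrile lies 17.1 kcal/mol over the calculated value.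

As a chemist handed one figure, I next ask what other methods give on the same structures. On the geometries optimised at B3LYP-D3(BJ)/ma-def2-SVP (with p functions on hydrogen), the saddle point's and those of the minima on both sides, the barrier in electronic energy above the separated molecules in a conductor-like polarizable continuum model of acetonitrile comes to 13.8 kcal/mol at B3LYP-D3(BJ)/ma-def2-SVP (with p functions on hydrogen), 16.3 kcal/mol at B3LYP-D3(BJ)/def2-TZVP, 19.9 kcal/mol at ωB97X-D/def2-TZVP and 19.9 kcal/mol at ωB97M-V/def2-TZVP.

The surrounding medium is the last thing to look at. Going from the gas phase to a conductor-like polarizable continuum model of dichloromethane at B3LYP-D3(BJ)/ma-def2-SVP (with p functions on hydrogen), both on the geometries optimised in a conductor-like polarizable continuum model of acetonitrile, in electronic energy, lowers the barrier, counted from the separated molecules, by 11.5 kcal/mol. Going from the gas phase to a conductor-like polarizable continuum model of acetonitrile at B3LYP-D3(BJ)/ma-def2-SVP (with p functions on hydrogen), both on the geometries optimised in a conductor-like polarizable continuum model of acetonitrile, in electronic energy, lowers the barrier, counted from the separated molecules, by 12.9 kcal/mol. Going from the gas phase to a conductor-like polarizable continuum model of water at B3LYP-D3(BJ)/ma-def2-SVP (with p functions on hydrogen), both on the geometries optimised in a conductor-like polarizable continuum model of acetonitrile, in electronic energy, lowers the barrier, counted from the separated molecules, by 13.1 kcal/mol.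

That leaves the question of where the step leads. The path ends with a reaction energy of -11.5 kcal/mol in electronic energy between the minima at the two ends of the path at B3LYP-D3(BJ)/ma-def2-SVP (with p functions on hydrogen) in a conductor-like polarizable continuum model of acetonitrile. The same minima show a reaction energy of -2.1 kcal/mol in electronic energy between the minima at the two ends of the path at ωB97M-V/def2-TZVP//B3LYP-D3(BJ)/ma-def2-SVP (with p functions on hydrogen) in a conductor-like polarizable continuum model of acetonitrile. The two sides have a reaction energy of 1.4 kcal/mol in electronic energy between the separate, relaxed molecules of the two sides at ωB97M-V/def2-TZVP//B3LYP-D3(BJ)/ma-def2-SVP (with p functions on hydrogen) in a conductor-like polarizable continuum model of acetonitrile. Concerning the balance of the whole step, the blind forecast of -3.0 kcal/mol for the reaction energy in electronic energy between the separate, relaxed molecules of the two sides at ωB97M-V/def2-TZVP//B3LYP-D3(BJ)/ma-def2-SVP (with p functions on hydrogen) in a conductor-like polarizable continuum model of acetonitrile lies 4.4 kcal/mol under the calculated value. The def2-TZVP basis has no diffuse functions, and so puts the fluoride ion too high in energy. B3LYP-D3(BJ)/ma-def2-SVP has them, and is the better guide here: it gives this step an electronic reaction energy of -11.5 kcal/mol between the two ends of the path.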